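Start with what sits on the reacting atoms. The diene `C[C:4]1=[CH:3]C[CH:1]=[CH:5]1` is a five-membered ring whose diene ends are C1 and C3. The one methyl group stands on C4, the inner carbon next to C3, while C5, next to C1, carries only hydrogen. The partner `FC(F)(F)[CH:8]=[O:7]` is an aldehyde, and the trifluoromethyl group hangs on its carbonyl carbon C8, with O7 at the other end of the double bond.

Two bonds form in every case, and the fork lies in which end meets which. On the para paths C1-C8 forms and C3-O7 forms, as in `C[C:4]1=[CH:3]C[CH:1]=[CH:5]1.FC(F)(F)[CH:8]=[O:7]>>C[C:4]1=[CH:5][C@H:1]2C[C@@H:3]1[O:7][C@H:8]2C(F)(F)F`. On the meta paths C3-C8 forms and C1-O7 forms, giving for instance `CC1=C[C@H]2C[C@@H]1[C@@H](C(F)(F)F)O2`. Each pairing comes in an endo and an exo version, four paths in all, and in each the reacting atoms make a ring of six atoms at the transition state.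

The forecaster reasoned that the carbonyl carbon would be the electrophilic end of the aldehyde. It reasoned that a methyl group on an inner diene carbon should push electron density to the remote diene end. The forecaster expected that the para pairing would be the electronically better one, and the forecaster thought that the meta pairing would also bring the methyl and trifluoromethyl groups close to each other. The forecaster argued that the trifluoromethyl group should offer nothing to reward an endo approach. It expected that exo would come below endo within each pairing.

For everything that follows, energies are given in electronic energy at ωB97M-V/def2-TZVP//B3LYP-D3(BJ)/def2-SVP in the gas phase, unless something else is named, and a barrier is counted from the separated molecules. On the ranking of the four, the blind forecast that the barriers would rise in the order the exo para path, the endo para path, the exo meta path and the endo meta path does not hold: in rising order of the barrier in electronic energy above the separated molecules at ωB97M-V/def2-TZVP//B3LYP-D3(BJ)/def2-SVP in the gas phase: the endo meta path, 8.4 kcal/mol; the endo para path, 10.0 kcal/mol, and the exo meta path, 10.3 kcal/mol, about the same; the exo para path, 12.4 kcal/mol.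

Now the transition states themselves, one at a time; charges are IAO charges and bond orders are Wiberg bond orders in the IAO basis, at B3LYP-D3(BJ)/def2-SVP. The endo para saddle point has C1-C8 at 1.95 Å and C3-O7 at 2.17 Å at the transition state of the endo para path, and at the transition state of the endo para path, C3-O7 is less advanced than C1-C8. The endo meta one shows C3-C8 at 1.94 Å and C1-O7 at 2.20 Å at the transition state of the endo meta path, and again at the transition state of the endo meta path, C1-O7 is less advanced than C3-C8. In the exo meta geometry the optimised structure has C3-C8 at 1.93 Å and C1-O7 at 2.25 Å at the transition state of the exo meta path. The exo para geometry comes with C1-C8 at 1.97 Å and C3-O7 at 2.18 Å at the transition state of the exo para path.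

How does the charge sit on the carbon that bonds to C8? The calculation finds -0.13 e on C1 at the transition state of the endo para path and -0.15 e on C3 at the transition state of the endo meta path.

What do the four products offer in return? Listed in rising order of the reaction energy in electronic energy between the separate, relaxed molecules of the two sides at ωB97M-V/def2-TZVP//B3LYP-D3(BJ)/def2-SVP in the gas phase: the exo meta path, -22.0 kcal/mol, and the exo para path, -21.8 kcal/mol, and the endo meta path, -21.7 kcal/mol, and the endo para path, -21.2 kcal/mol, about the same.

That leaves the two endo paths to be set against each other: the barrier in electronic energy above the separated molecules at ωB97M-V/def2-TZVP//B3LYP-D3(BJ)/def2-SVP in the gas phase of the endo meta path lies 1.6 kcal/mol below that of the endo para path, and the endo meta path is favoured over the endo para path, of the paths computed.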